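Look at the step. `[Rh+2:6]<-1<-2<-3<-4(<-[cH-]5[cH]4[cH]3[cH]2[cH]15)(<-[n:4]1c(N[C@H](C)c2ccccc2)cncc1-c1ccc2c(c(C)n[nH]2)[cH:5]1)[O:1]C(=[O:3])C>>[Rh+2:6]<-1<-2<-3<-45(<-[O:1]=C([OH:3])C)(<-[cH]6[cH]1[cH]4[cH]3[cH-]62)<-[n:4]1c(cncc1N[C@@H](c1ccccc1)C)-c1ccc2c(c(C)n[nH]2)[c:5]15`

You begin at the phenyl ring at the far end. A carbon bearing a methyl group ties it to an amino nitrogen, which sits on a pyrazine ring at a carbon beside N4. The other carbon beside N4 carries a benzene ring fused to a methylated pyrazole, and C5, with H5 on it, lies between that pyrazine link and the ring fusion. N4 holds on to the metal. What else sits there? At the start Rh6 bears cyclopentadienyl and acetate. At the start C5 is within reach of Rh6, a contact that is not drawn. In the drawing Rh6-C5 and H5-O3 form while C5-H5 breaks. What happens here is a metalation of an aromatic carbon by rhodium, with the proton passed to a bound carboxylate. The system is a cation with one charge, treated without a counterion. Both geometries and energies come from a neural network potential, OrbMol v2. Opening the carboxylate chelate comes before this step and is not in the barrier.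

A forecaster saw the structures, the kind of step and a remark on the starting form, and no number. The forecaster took O3, the free acetate oxygen, as the internal base and judged that the contact at the start had paid part of the cost of bringing the arene to the metal, leaving a moderate barrier, mostly the turning of O3 toward H5 and the breaking of the aromatic carbon-hydrogen bond. The electrophilic cationic metal and the room left by the small ring seemed to favour a low barrier. Against this, C5 sat in a crowded bay, the pyrazole methyl group pressed on the forming metallacycle, and the biaryl twist had to flatten as the chelate closed. The amino hydrogen beside N4 might also hydrogen-bond to the acetate at the start, adding a little to the cost. For the end of the step, a good anionic oxygen donor was traded for a strong metal-aryl bond and a neutral acetic acid held through O1, changes that seemed to cancel until the strain and the lost hydrogen bond tipped the balance uphill. The saddle was pictured as fairly late for metal-carbon contact, with the hydrogen about midway across.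

Now the calculation. OrbMol v2 aims to copy ωB97M-V/def2-TZVPD; a small network taught at that level on similar steps corrected the electronic energies. Electronic energies include no zero-point energy, and a hydrogen moves in this step. Gas-phase electronic energy is meant, measured from the first minimum. You get a 6.4 kcal/mol barrier. A single initial conformer underlies the barrier. For the barrier the forecast was 13.0 kcal/mol, 6.6 kcal/mol too high. The step ends 14.6 kcal/mol below its start. For end minus start the forecast stood at 3.0 kcal/mol, 17.6 kcal/mol too high.

How far has the metal come? Rh6-C5 is 2.17 Å in the transition structure, against 2.44 Å in the reactant form and 2.02 Å in the product form. The guess for Rh6-C5 in the transition state, 2.21 Å, ended up 0.04 Å too long. Rh6-O1 runs from 2.05 Å in the reactant form to 2.08 Å at the saddle and to 2.14 Å in the product form. And the hydrogen? In the reactant form C5-H5 is 1.08 Å, at the saddle point 1.27 Å. For C5-H5 at the transition state the guess stood at 1.36 Å, 0.09 Å too long. H5-O3 goes from 1.36 Å in the transition structure to 0.98 Å in the product form. The angle C5-H5-O3 measures 171° at the saddle point. The angle N4-Rh6-C5 is 78° in the transition state and 80° in the product form. The angle O1-Rh6-C5 is 96° in the transition structure. Only this one step of the cycle was computed.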